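Which groups sit on or next to the reacting atoms can be read off the reaction as drawn: `O=c1o[cH:9][cH:1][c:3](-c2ccccc2)[cH:4]1.CO[C:6]#[CH:8]>>CO[C:6]1=[CH:8][C@@H:4]2C(=O)O[C@H:9]1[CH:1]=[C:3]2c1ccccc1`. As drawn, from left to right, this step is a Diels-Alder reaction of a 2-pyrone with an alkyne. The pyrone `O=c1o[cH:9][cH:1][c:3](-c2ccccc2)[cH:4]1` is a six-membered ring of five carbons and one oxygen, with a carbonyl group on a ring carbon next to the ring oxygen. Four of its ring carbons take part in the change, and they form the chain C9, C1, C3, C4. C9 bears a hydrogen and is bonded to the ring oxygen. C1 bears a hydrogen. C3 bears the phenyl group. C4 bears a hydrogen and is bonded to the carbonyl carbon. The alkyne `CO[C:6]#[CH:8]` is methoxyacetylene: C6 bears the methoxy group through its oxygen, and C8 is the terminal carbon, with one hydrogen. Two bonds form. C4-C8 joins the end of the chain next to the carbonyl carbon to the terminal alkyne carbon, and C9-C6 joins the end next to the ring oxygen to the alkyne carbon with the methoxy group. The ring bonds C4-C3 and C1-C9 each drop to a single bond, C3-C1 rises to a double bond, and the triple bond C8-C6 drops to a double bond. The product `CO[C:6]1=[CH:8][C@@H:4]2C(=O)O[C@H:9]1[CH:1]=[C:3]2c1ccccc1` is bicyclic: a new six-membered carbon ring holds C4, C8, C6, C9, C1 and C3, and the carbonyl carbon and the ring oxygen remain as a lactone bridge between C4 and C9, now saturated carbons with one hydrogen each. Barriers from the separated molecules, in electronic energy, in the gas phase, on geometries optimised at B3LYP-D3(BJ)/def2-SVP. Between B3LYP/def2-SVP and B3LYP-D3(BJ)/def2-SVP this step's barrier moves by -8.2 kcal/mol: from 26.1 kcal/mol to 17.9 kcal/mol. The 77 steps of its class computed alike show -10.0 kcal/mol in the median for that change, eight of ten between -11.0 kcal/mol and -8.9 kcal/mol: this step lies over the upper end of that span. What to allow for on a next step of this class computed alike: 1.1 kcal/mol around the barrier at B3LYP/def2-SVP with the class's median added, as in eight of ten or more of these steps. For this step the sum is 16.1 kcal/mol and the barrier at B3LYP-D3(BJ)/def2-SVP 17.9 kcal/mol: 1.8 kcal/mol apart, outside the allowance; without the median added the miss is 8.2 kcal/mol; this step is itself among the 77 steps counted.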